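The drawing: `O=C1[C@@H](NC(=O)COc2ccc(Cl)cc2)[C@@H]2N1C(=C(CS2)C)C(=O)OC[C:3]#[CH:5].c1(F)ccc(C[N:8]=[N+:1]=[N-:4])cc1>>O=C(N[C@H]1[C@H]2SCC(=C(N2C1=O)C(=O)OC[c:3]1[n:4][n:1][n:8]([cH:5]1)Cc1ccc(cc1)F)C)COc1ccc(cc1)Cl`. In the substrate, the alkyne C5-C3 is joined to the ester through a methylene group, and C5 is the terminal carbon with its hydrogen. In the fluorobenzyl azide, N8 carries the benzyl carbon, N1 is the middle nitrogen and N4 is the terminal one. Two bonds form, C5-N8 and C3-N4. The product carries a new five-membered ring. This is a cycloaddition of an azide to a terminal alkyne that gives the 1,4-triazole.

The forecaster had the structures, the bonds that change, the method and the questions, but no number. The forecaster reasoned that the core of the substrate would be remote from the reacting atoms. It thought the methylene spacer and ester oxygen would leave the alkyne only weakly activated. The forecaster expected the fluorobenzyl group to behave like an ordinary alkyl-type azide substituent. It argued that both partners would have to bend before much bonding developed. The forecaster judged that this distortion would make up the bulk of the barrier. It expected contact between the two large partners at the saddle point to bring the barrier below that of small azide and alkyne pairs, and it expected the weak activation to help a little too. The forecaster pictured both forming bonds as long at the transition state. It expected the bond to the terminal carbon C5 to be the further advanced one. It reasoned that C3-N4 would be the longer one, with the substituted carbon C3 reached later.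

Now the calculation. OrbMol v2 (a neural network potential) supplied both geometries and energies. The potential was trained to match ωB97M-V with def2-TZVPD. Energies and geometries both carry a correction from a small network taught on related steps at the potential's target DFT level. A note for later: the scale is gas-phase electronic energy, from the separated molecules.

The climb comes out as a 14.7 kcal/mol barrier. The blind guess of 18.0 kcal/mol for the barrier was 3.3 kcal/mol too high. For the step as a whole, the calculation yields a -76.9 kcal/mol reaction energy, between the separated, relaxed molecules of both sides. The barrier is that of one initial conformer.

On to the geometry, with the new ring as a reference. The product has C5-N8 measuring 1.35 Å at the path's end and C3-N4 measuring 1.36 Å at the path's product end.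

Then the saddle point itself. GFN2-xTB provided the Wiberg bond orders and the charges. The two forming bonds show a bond order of 0.28 for C5-N8 at the saddle point and a bond order of 0.26 for C3-N4. The alkyne and azide bonds beside them carry a bond order of 2.58 for C5-C3, a bond order of 1.45 for N8-N1 and a bond order of 2.11 for N1-N4.

Last come the distances at this same structure. The computed saddle point has C5-N8 measuring 2.09 Å. The guess of 2.13 Å for C5-N8 proved 0.04 Å too long. For the other forming bond, the computed saddle point has a C3-N4 length of 2.18 Å at the saddle point. The forecast of 2.28 Å for C3-N4 proved 0.10 Å too long.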